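Read the two sides of `COC(=O)c1cccc([C:7]#[N+:9][S-:6])c1.CO[CH:1]=[CH2:4]>>COC(=O)c1cccc([C:7]2=[N:9][S:6][CH2:4][C@@H:1]2OC)c1` from the reacting atoms outward. In the first molecule, `COC(=O)c1cccc([C:7]#[N+:9][S-:6])c1`, C7 carries a benzene ring, and that ring also bears a methyl ester group in the meta position. C7 is triply bonded to N9, and N9 carries S6, which has no other neighbour. The drawing puts a positive formal charge on N9 and a negative one on S6. In the second molecule, `[CH2:4]=[CH:1]OC`, a methoxy group sits on C1, which also holds one hydrogen. C4 is a methylene end, joined to C1 by a double bond.

As drawn, from left to right, this step is a 1,3-dipolar cycloaddition of a nitrile sulfide to an alkene.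

Two bonds form, C7-C1 and S6-C4. C7 and S6 are the two ends of the three-atom chain, and C1 and C4 are the two ends of the alkene, so C7 is joined to the carbon that bears the methoxy group and S6 to the methylene end. C1-C4 drops to a single bond in the same step. C7-N9 is drawn triple on the left and double on the right. The product, `COC(=O)c1cccc([C:7]2=[N:9][S:6][CH2:4][C@@H:1]2OC)c1`, holds a new five-membered ring, and it is drawn with no formal charges. Going round that ring, the atoms read C7, N9, S6, C4, C1. The benzene ring stays on C7 and the methoxy group stays on C1.

For the path itself, barriers are counted from the complex of the two partners; unless something else is named they are given in electronic energy, in the gas phase, at B3LYP-D3(BJ)/def2-SVP. Bond orders are Wiberg bond orders in the IAO basis.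

How far apart do C7 and C1 stand near the start, and S6 and C4? 2% into the stretch of the path in which the bonds change, the electronic energy at B3LYP-D3(BJ)/def2-SVP in the gas phase stands at 9.0 kcal/mol above the complex of the two partners; C7-C1 is 2.60 Å long (bond order 0.05), S6-C4 is 2.95 Å long (0.06).

Where does the transition state lie? The transition state lies at 38% of the stretch of the path in which the bonds change. Judged by how far the bond changes have come, the transition state is early.

How high does that transition state stand? The calculation gives a barrier of 16.5 kcal/mol in electronic energy above the complex of the two partners at B3LYP-D3(BJ)/def2-SVP in the gas phase. Beside it comes a barrier of 19.4 kcal/mol in electronic energy above the complex of the two partners at ωB97M-V/def2-TZVP//B3LYP-D3(BJ)/def2-SVP in the gas phase. Along the path the bonds change in one stage.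

How long are C7-C1 and S6-C4 beyond the transition state? 74% into the stretch of the path in which the bonds change, the electronic energy at B3LYP-D3(BJ)/def2-SVP in the gas phase stands at 0.3 kcal/mol below the complex of the two partners; C7-C1 is 1.76 Å long (bond order 0.80), S6-C4 is 2.37 Å long (0.75). The point at 74% of that stretch is not the path's end: its energy stands 31.2 kcal/mol above the minimum at the product end of the path. The step has a -31.5 kcal/mol reaction energy in electronic energy between the minima at the two ends of the path at B3LYP-D3(BJ)/def2-SVP in the gas phase. This step's reaction energy is better taken from ωB97M-V/def2-TZVP, which on the same geometries gives -41.5 kcal/mol.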